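I write the step down: `C1CC[S:1]CC1.C=C[CH2:2][Cl:3]>>C=C[CH2:2][S+:1]1CCCCC1.[Cl-:3]`.

As drawn, from left to right, this step is a bimolecular alkylation of a sulfide by an alkyl halide to a sulfonium salt.

Now I read the left side, atom by atom. S1 sits in a saturated ring of six atoms, five carbons and the sulfur. Sulfur is the only atom in that ring that is not carbon. Its two neighbours are ring methylene carbons. It carries no charge as drawn. The other molecule is a chain of three carbons. C2 is its methylene carbon. C2 holds Cl3 on one side and a vinyl group on the other.

Now the right side. S1 bears three carbons: the two ring neighbours and C2. It has a positive charge. The vinyl group still stands on C2, with its double bond as drawn on the left. Cl3 stands alone, as a chloride with a negative charge. The charges balance on both sides: neutral on the left, plus and minus on the right.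

I count what differs between the two sides and get two bonds. S1-C2 forms. C2-Cl3 breaks. Both bonds share C2, so C2 is the atom where everything meets. These two bonds are what I follow, from the reactant end onward.

The path has a single stage. I fix my conventions now. What follows is electronic energy at B3LYP-D3(BJ)/ma-def2-SVP (with p functions on hydrogen) in a conductor-like polarizable continuum model of acetonitrile wherever nothing else is named, with each barrier counted from the complex of the two partners; the geometries were optimised in that medium too. Bond orders are Wiberg bond orders in the IAO basis.

My eye goes to S1-C2 and C2-Cl3. 3% into the stretch of the path in which the bonds change, the electronic energy at B3LYP-D3(BJ)/ma-def2-SVP (with p functions on hydrogen) in a conductor-like polarizable continuum model of acetonitrile stands at 3.2 kcal/mol above the complex of the two partners; S1-C2 is 3.07 Å long (bond order 0.04), C2-Cl3 is 1.96 Å long (0.83).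

Where does the transition state lie? The transition state lies at 44% of the stretch of the path in which the bonds change.

How high is that saddle point? The calculation gives the step a barrier of 10.4 kcal/mol in electronic energy above the complex of the two partners at B3LYP-D3(BJ)/ma-def2-SVP (with p functions on hydrogen) in a conductor-like polarizable continuum model of acetonitrile. Right beside it stands a barrier of 20.8 kcal/mol in electronic energy above the complex of the two partners at ωB97M-V/def2-TZVP//B3LYP-D3(BJ)/ma-def2-SVP (with p functions on hydrogen) in a conductor-like polarizable continuum model of acetonitrile.

Which of S1-C2 and C2-Cl3 has come further at that saddle point? C2-Cl3 is further along than S1-C2 at the transition state.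

How far have the two come on average? The two forming and breaking bonds have made 46% of their change in bond order at the transition state, on average: by that measure (under 40% early, over 60% late) it is central; where it lies on the way, in per cent of the stretch, is another measure.

Do the two bonds change together, or one after the other? Along the path C2-Cl3 changes before S1-C2.

At which position does each reach the middle of its change? C2-Cl3 reaches half of its change at 35% of the stretch of the path in which the bonds change. S1-C2 reaches half of its change at 61% of that stretch.

I commit to that sequence. Then I turn to S1 and Cl3 once more, each seen from C2. 98% into the stretch of the path in which the bonds change, the electronic energy at B3LYP-D3(BJ)/ma-def2-SVP (with p functions on hydrogen) in a conductor-like polarizable continuum model of acetonitrile stands at 1.8 kcal/mol below the complex of the two partners; S1-C2 is 2.02 Å long (bond order 0.83), C2-Cl3 is 3.06 Å long (0.03).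

The point at 98% of that stretch is not the path's end: its energy stands 8.5 kcal/mol above the minimum at the product end of the path. The calculation finds a reaction energy of -10.3 kcal/mol in electronic energy between the minima at the two ends of the path at B3LYP-D3(BJ)/ma-def2-SVP (with p functions on hydrogen) in a conductor-like polarizable continuum model of acetonitrile.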